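Student: Which bonds have to be made and broken in this step, `O=[C:3]=[CH:7]Cl.C1CC([CH:1]=[O:4])C1>>O=[C:3]1[C@H:7](Cl)[C@@H:1](C2CCC2)[O:4]1`?

Tutor: Two bonds have to be made, C7-C1 and C3-O4. The step drawn here, read from left to right, is a [2+2] cycloaddition of a ketene with a carbonyl compound to a beta-lactone. The left side holds two molecules. One is chloroketene, `O=[C:3]=[CH:7]Cl`, in which C3 is the central carbon of the ketene, double-bonded to C7. The other is cyclobutanecarbaldehyde, `[O:4]=[CH:1]C1CCC1`, in which C1 is the aldehyde carbon, double-bonded to O4. The right side holds one molecule, `O=[C:3]1[O:4][C@H:1](C2CCC2)[C@H:7]1Cl`, with a ring of four atoms, three carbons and one oxygen. The new C7-C1 bond joins the chlorine-bearing carbon of the ketene to the aldehyde carbon. The new C3-O4 bond joins the central carbon of the ketene to the aldehyde oxygen. C7-C3 drops to a single bond and C1-O4 drops to a single bond, and no bond is broken. In the product the chlorine stands on C7, the cyclobutane ring on C1 and the carbonyl oxygen on C3, with O4 as the ring oxygen. C7 and C1 each carry one hydrogen, and both are drawn with a defined configuration in the product. The level is B3LYP-D3(BJ)/def2-SVP in the gas phase, for geometries and harmonic frequencies too; throughout this class two molecules become one; a reaction energy here is the product side's energy less the reactant side's, taken between the separate, relaxed molecules of the two sides. A correction of +4.7 kcal/mol leads from this step's reaction energy of -39.0 kcal/mol in electronic energy to -34.3 kcal/mol with zero-point energy. Zero-point energy is what vibrations hold even at absolute zero; two molecules end as one, so free motion has turned into further vibrations, and the product side holds more zero-point energy. For the 22,029 computed steps of whatever class in which two molecules become one, the largest with 28 non-hydrogen atoms, the corrections centre on a median of +4.5 kcal/mol, with four in five between +3.4 kcal/mol and +5.6 kcal/mol; for a step whose class is not counted, that gives: electronic reaction energy plus 4.5 kcal/mol, margin 1.1 kcal/mol. That count is mostly of cycloadditions, though, and a whole class of any kind can lie outside its margin. For the 383 steps counted in this class alone the correction has a median of +4.8 kcal/mol and spans +4.2 kcal/mol to +5.2 kcal/mol in four cases of five; the step told here stands inside that range. The class's rule gives a further step's reaction energy with zero-point energy as its electronic reaction energy plus 4.8 kcal/mol, give or take 0.6 kcal/mol, that range's farthest reach from its median; the two margins come from how far the corrections scatter; the error of the level itself is in neither. The coarser rule, worked on this step, gives -34.5 kcal/mol where the calculation has -34.3 kcal/mol: 0.2 kcal/mol apart, inside the coarser rule's margin of 1.1 kcal/mol. The class's rule on this step: -39.0 kcal/mol plus 4.8 kcal/mol gives -34.2 kcal/mol, 0.1 kcal/mol from the computed -34.3 kcal/mol, inside the class's margin of 0.6 kcal/mol; the nearer estimate is the class's.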